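`C/[CH:5]=[CH:9]/[CH:8]=[CH:6]/C#N.O=[N+]([O-])[C:7]#[C:3]C(F)(F)F`

Only one group differs between these two reactions: the group on C6 of the diene, a cyano group in `C/[CH:5]=[CH:9]/[CH:8]=[CH:6]/C#N` and a methoxymethyl group in `C/[CH:5]=[CH:9]/[CH:8]=[CH:6]/COC`. The cyano group is bound to C6 through its own carbon, and the methoxymethyl group through a methylene carbon that carries the ether oxygen. The partner is the same alkyne in both, `O=[N+]([O-])C#CC(F)(F)F`, and the other end of the diene bears a methyl group on C5. The cyano member is drawn as `C/[CH:5]=[CH:9]/[CH:8]=[CH:6]/C#N.O=[N+]([O-])[C:7]#[C:3]C(F)(F)F>>C[C@@H:5]1[CH:9]=[CH:8][C@H:6](C#N)[C:3](C(F)(F)F)=[C:7]1[N+](=O)[O-]` and the methoxymethyl member as `COC/[CH:6]=[CH:8]/[CH:9]=[CH:5]/C.O=[N+]([O-])[C:7]#[C:3]C(F)(F)F>>COC[C@@H:6]1[CH:8]=[CH:9][C@H:5](C)[C:7]([N+](=O)[O-])=[C:3]1C(F)(F)F`. In each, C5 bonds to C7, the alkyne carbon with the nitro group, and C6 bonds to C3, the alkyne carbon with the trifluoromethyl group. Two bonds form and a six-membered ring closes. C5-C9 and C8-C6 drop to single bonds, C3-C7 drops from a triple to a double bond, and C9-C8 rises to a double bond. The varied group stands directly on an atom that gains a bond.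

What does this one exchange do to the barrier? Does it show at C6 and in C6-C3 alone, or also in C5-C7 at the other end of the diene? How evenly do the two new bonds change, and where does the step end?

The level is ωB97M-V/def2-TZVP//B3LYP-D3(BJ)/def2-SVP in the gas phase, the energies are given in electronic energy and a barrier is counted from the separated molecules, unless something else is named. Between the two reactions, from the cyano member to the methoxymethyl member the barrier in electronic energy above the separated molecules at ωB97M-V/def2-TZVP//B3LYP-D3(BJ)/def2-SVP in the gas phase goes down by 4.2 kcal/mol, from 12.1 kcal/mol to 7.9 kcal/mol.

Each member's transition state can now be examined, and the charges are IAO charges and the bond orders are of Wiberg's kind, in the IAO basis, at B3LYP-D3(BJ)/def2-SVP. For the position of these saddle points on the path, the transition state is early in both members. The carbon that carries the varied group is the place to begin. On that atom, the charge on C6 at the transition state of the methoxymethyl member, -0.12 e, is more positive than that at the transition state of the cyano member, -0.16 e. How far has each new bond come in the cyano member? C6-C3 and C5-C7 are about equally far along at the transition state of the cyano member. Across the pair, the two members are about the same in the mean share of their change in bond order that the two forming bonds have made, the charge on C5, the charge on C7 and the charge on C3, all at the transition state. How evenly the bonds change is a separate matter: the synchronicity at the transition state of the methoxymethyl member, 0.81, is smaller than that at the transition state of the cyano member, 0.94. At the far end of the path, the reaction energy in electronic energy between the separate, relaxed molecules of the two sides at ωB97M-V/def2-TZVP//B3LYP-D3(BJ)/def2-SVP in the gas phase for the methoxymethyl member, -85.9 kcal/mol, is lower than that for the cyano member, -76.0 kcal/mol. A last comparison takes the barriers from the method of the geometries: the barrier in electronic energy above the separated molecules at B3LYP-D3(BJ)/def2-SVP in the gas phase for the cyano member, 6.0 kcal/mol, is higher than that for the methoxymethyl member, 1.0 kcal/mol.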